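`c1ccc([C:4]#[N+:1][CH2-:2])cc1.FC(F)(F)C[C:5]#[CH:7]`

Read from the drawings, the two reactions differ at one place. Each takes `[CH2-][N+]#Cc1ccccc1` and a terminal alkyne in which C7 carries hydrogen and C5 carries a methylene carbon, and that methylene carbon bears the group that varies. The trifluoromethyl member uses `C#CCC(F)(F)F`, and the fluoro member uses `C#CCF`. Drawn with labels, the trifluoromethyl member is `c1ccc([C:4]#[N+:1][CH2-:2])cc1.FC(F)(F)C[C:5]#[CH:7]>>FC(F)(F)C[C:5]1=[CH:7][C:4](c2ccccc2)=[N:1][CH2:2]1`. The two new bonds are C4-C7 and C2-C5 in both members. The products are `FC(F)(F)C[C:5]1=[CH:7][C:4](c2ccccc2)=[N:1][CH2:2]1` and `FC[C:5]1=[CH:7][C:4](c2ccccc2)=[N:1][CH2:2]1`, each with a five-membered ring. The varied group stands on no atom that gains a bond. In the fluoro member the fluorine sits on the neighbour of C5. In the trifluoromethyl member the three fluorines sit on the carbon beyond that neighbour.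

The forecaster reasoned that neither group would be in conjugation with the triple bond. It expected a purely inductive effect. The forecaster reasoned that a single fluorine would pull through one bond. It expected the trifluoromethyl group to pull harder at its own carbon from a site one bond farther off. The forecaster assumed that inductive pull would decay quickly with distance. These two effects should largely offset each other. The forecaster expected the two barriers to lie very close together, with the trifluoromethyl member slightly lower.

Unless something else is named, an energy here is an electronic energy at ωB97M-V/def2-TZVP on geometries from B3LYP-D3(BJ)/def2-SVP in the gas phase and a barrier is counted from the separated molecules. The blind forecast that the two barriers would come out about the same does not hold: the barrier in electronic energy above the separated molecules at ωB97M-V/def2-TZVP//B3LYP-D3(BJ)/def2-SVP in the gas phase for the fluoro member, 5.6 kcal/mol, is lower than that for the trifluoromethyl member, 7.4 kcal/mol. Turning to the size of that difference, the blind forecast of 0.5 kcal/mol for the gap between the two barriers in electronic energy above the separated molecules at ωB97M-V/def2-TZVP//B3LYP-D3(BJ)/def2-SVP in the gas phase came out 1.3 kcal/mol too small. Put as one figure, the barrier in electronic energy above the separated molecules at ωB97M-V/def2-TZVP//B3LYP-D3(BJ)/def2-SVP in the gas phase of the fluoro member lies 1.8 kcal/mol below that of the trifluoromethyl member.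

The discussion now moves to the transition states of the two members. The charges are IAO charges and the bond orders are of Wiberg's kind, in the IAO basis, at B3LYP-D3(BJ)/def2-SVP. The varied group sits beside C5. The bond to ask about next is C2-C5, with C4-C7 as its partner at the terminal carbon C7. For the trifluoromethyl member, at the transition state of the trifluoromethyl member, C2-C5 and C4-C7 are about equally far along. Across the pair, the two members are about the same in the share of its change in bond order that C4-C7 has made, the share of its change in bond order that C2-C5 has made, the charge on C4, the charge on C2, the charge on C7 and the charge on C5, all at the transition state. On the position of the saddle point along the path, the transition state is early in both members.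

As for the end of the step, the reaction energy in electronic energy between the separate, relaxed molecules of the two sides at ωB97M-V/def2-TZVP//B3LYP-D3(BJ)/def2-SVP in the gas phase for the trifluoromethyl member, -97.9 kcal/mol, and that for the fluoro member, -98.7 kcal/mol, are about the same. A second pair of barriers closes the account: the barrier in electronic energy above the separated molecules at B3LYP-D3(BJ)/def2-SVP in the gas phase for the fluoro member, 2.6 kcal/mol, is lower than that for the trifluoromethyl member, 4.6 kcal/mol.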